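Read the groups off the drawing first: `C[C:8](=O)[N:1](C)/[C:6](C)=[N:4]/C(F)F>>C[C:8](=O)[N:4](C(F)F)/[C:6](C)=[N:1]/C`. The step drawn here, read from left to right, is a 1,3-shift of an acyl group between the two nitrogens of an amidine.

Start with N1 in the reactant. It carries three groups: a methyl group, the acetyl group through C8, and the carbon C6. C8 is a carbonyl carbon, with a double bond to its oxygen and a methyl group of its own, and its third bond runs to N1. C6 also bears a methyl group, and it holds both nitrogens, with a single bond to N1 and a double bond to N4. N4 has two neighbours as drawn: C6 and the carbon of the difluoromethyl group, which carries two fluorines and one hydrogen. Neither nitrogen bears a hydrogen, and no atom has a formal charge. The reacting atoms are C8, N1, C6 and N4, a chain of four with C8 and N4 at its two ends.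

One bond forms and one breaks: C8-N4 forms and C8-N1 breaks. N1-C6 rises to a double bond, and C6-N4 drops to a single bond. The methyl group on C6, the methyl group on N1 and the difluoromethyl group on N4 stay on those atoms, and the carbon-oxygen double bond of the acetyl group is drawn the same on both sides. Reactant and product are isomers. In the product, N4 bears the acetyl group and the difluoromethyl group along with its single bond to C6, and N1 bears its methyl group and a double bond to C6.

Gas phase, electronic energies, barriers from the reactant at its lowest located minimum; the geometries come from B3LYP-D3(BJ)/def2-SVP. This step's barrier reads 32.0 kcal/mol at M06-2X/def2-TZVP and 30.1 kcal/mol at ωB97M-V/def2-TZVP, a move by -1.9 kcal/mol. Over 30 steps of the class, computed alike, that change has a median of -1.8 kcal/mol; its middle eight tenths run from -2.0 kcal/mol to -1.3 kcal/mol: this step lies inside that span. A next step of this class computed alike: its barrier at M06-2X/def2-TZVP plus the class's median, give or take 0.5 kcal/mol, is what to expect at ωB97M-V/def2-TZVP: it held in eight of ten or more of these steps. Held against this step: the sum, 30.2 kcal/mol, lies 0.1 kcal/mol from the barrier at ωB97M-V/def2-TZVP, 30.1 kcal/mol: inside the allowance.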